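How far along its path does the saddle point of this step lie, and where does that place the step among others of its class?

On the left of `CC(=O)N[C:8](CCC/[CH:2]=[CH:7]/[CH:4]=[CH2:9])=[CH2:6]>>CC(=O)N[C@:8]12CCC[C@H:2]1[CH:7]=[CH:4][CH2:9][CH2:6]2`, C8 bears an acetylamino group through its nitrogen and a chain of three methylene groups, and it is double-bonded to C6. C6 is a terminal methylene carbon and bears two hydrogens. At the other end of the chain stands C2, which bears the chain and one hydrogen and is double-bonded to C7. C7 and C4 each bear one hydrogen and are joined by a single bond. C4 is double-bonded to C9, a second terminal methylene carbon. The reactant is thus one open chain with a diene, running C2, C7, C4, C9, and a separate double bond between C8 and C6. The chain of three methylene groups links the diene end C2 to C8, the carbon that carries the nitrogen. The reactant `C=C/C=C/CCCC(=C)NC(C)=O` holds no ring, and the product `CC(=O)N[C@@]12CCC=C[C@@H]1CCC2` holds two, which share one bond.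

The step drawn here, read from left to right, is an intramolecular Diels-Alder reaction.

Two bonds form. C9-C6 forms between the two terminal methylene carbons. C2-C8 forms between the two carbons that carry the chain, and this is the bond that the two rings of the product share. No bond breaks in the drawing, and four bonds change their order. C6-C8 drops to a single bond. C7-C2 drops to a single bond. C9-C4 drops to a single bond. C4-C7 rises to a double bond, the one double bond left between ring carbons in the product.

The product can be read ring by ring. C2, C7, C4, C9, C6 and C8 make up a six-membered ring. C8, C2 and the three methylene groups make up a five-membered ring. In the product C8 still bears the acetylamino group and has three carbon neighbours: C2, C6 and a methylene carbon of the chain. C2 bears one hydrogen and has three carbon neighbours: C8, C7 and the methylene carbon at the other end of the chain. Both C8 and C2 are drawn with a defined configuration.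

How far a bond has come means the share that it has made of its change in Wiberg bond order between the path's two ends; energies are electronic, at B3LYP-D3(BJ)/def2-SVP, in the gas phase, counted from the minimum at the reactant end of the path. 21.2 kcal/mol up to the saddle point, -30.6 kcal/mol from end to end of the path. At the saddle point C9-C6 measures 2.12 Å (bond order 0.44) and C2-C8 measures 2.39 Å (bond order 0.28). There the two forming bonds have come 36% of their way on the mean; in its class, 166 steps computed alike, the median is 35% and eight of ten lie between 33% and 38%: this step lies inside that span. Of these steps the half with a reaction energy of -36.3 kcal/mol or under has its saddle points at a median of 34%, the other half at 37%: in this class the bonds have come less far at the saddle points of the more downhill steps; this step is of the less downhill half. Three classes, computed alike and ordered by their median reaction energies, each with that median and, behind it, the median of how far the bonds have come at its saddle points: this step's own class, 166 steps: -36.3 kcal/mol, 35%; 342 steps of the kind a [2+2] cycloaddition of a ketene with a carbonyl compound to a beta-lactone: -30.7 kcal/mol, 34%; 42 steps of the kind a Chugaev elimination: +2.6 kcal/mol, 45%. Within 3 points of the median of this step's class: there lie eight of ten or more of its steps, and so much a next step of the class has to allow for; less far the more downhill that next step is.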